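`C/[N:5]=[N+:6](\C)[N-:7]C(=O)C(F)(F)F.Cl[C:3]#[CH:4]`

What does swapping the trifluoroacetyl group on N7 for a 4-fluorophenyl group do to this ring closure?

Begin with what stays the same. Both reactions use the same partner, `[CH:4]#[C:3]Cl`, with chlorine on C3 and hydrogen on C4, and both use a chain of three nitrogens, N5, N6 and N7, with a methyl group on N5 and another on N6. The trifluoroacetyl member, as drawn, runs `C/[N:5]=[N+:6](\C)[N-:7]C(=O)C(F)(F)F.Cl[C:3]#[CH:4]>>C[N:5]1[N:6](C)[N:7](C(=O)C(F)(F)F)[CH:4]=[C:3]1Cl`, and the 4-fluorophenyl member runs `C/[N:5]=[N+:6](\C)[N-:7]c1ccc(F)cc1.Cl[C:3]#[CH:4]>>C[N:5]1[N:6](C)[N:7](c2ccc(F)cc2)[CH:4]=[C:3]1Cl`. The new bonds are N5-C3 and N7-C4, so a ring of five atoms closes.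

The one difference is the group on N7, and that group stands directly on an atom that gains a bond. N5, at the other end of the chain, carries the same methyl group in both members. Three questions are open. How high is the barrier in each member? What happens to N7-C4, the bond at the changed atom, at the transition state? And what happens to N5-C3, at the other end of the chain?

Take the barrier. What follows is electronic energy at ωB97M-V/def2-TZVP on geometries from B3LYP-D3(BJ)/def2-SVP in the gas phase wherever nothing else is named, with each barrier counted from the separated molecules. Turning to the two members, going from the trifluoroacetyl member to the 4-fluorophenyl member raises the barrier in electronic energy above the separated molecules at ωB97M-V/def2-TZVP//B3LYP-D3(BJ)/def2-SVP in the gas phase by 3.2 kcal/mol, from 12.5 kcal/mol to 15.7 kcal/mol. For comparison, the barrier in electronic energy above the separated molecules at B3LYP-D3(BJ)/def2-SVP in the gas phase for the trifluoroacetyl member, 6.3 kcal/mol, is lower than that for the 4-fluorophenyl member, 11.8 kcal/mol.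

Now look at each transition state in turn. In both members the reacting atoms form a ring of five atoms there. The group sits on N7. The bond to ask about next is N7-C4. N7-C4 at the transition state of the trifluoroacetyl member, 2.18 Å, is shorter than that bond at the transition state of the 4-fluorophenyl member, 2.24 Å. Then comes the bond at the other end of the chain: N5-C3 at the transition state of the trifluoroacetyl member, 2.17 Å, is longer than that bond at the transition state of the 4-fluorophenyl member, 2.08 Å. Inside the trifluoroacetyl member, N5-C3 at the transition state of the trifluoroacetyl member, 2.17 Å, and N7-C4, 2.18 Å, are about the same. Inside the 4-fluorophenyl member, N7-C4 at the transition state of the 4-fluorophenyl member, 2.24 Å, is longer than N5-C3, 2.08 Å.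

Lengths are one measure; how far has each bond come in bond order? Bond orders are Wiberg bond orders in the IAO basis, at B3LYP-D3(BJ)/def2-SVP. N7-C4 and N5-C3 are about equally far along at the transition state of the trifluoroacetyl member, and N5-C3 and N7-C4 are about equally far along at the transition state of the 4-fluorophenyl member. Across the pair, the two members are about the same in the share of its change in bond order that N5-C3 has made and the share of its change in bond order that N7-C4 has made, all at the transition state, and the transition state is early in both members.

Where does each reaction end? The reaction energy in electronic energy between the separate, relaxed molecules of the two sides at ωB97M-V/def2-TZVP//B3LYP-D3(BJ)/def2-SVP in the gas phase for the trifluoroacetyl member, -66.9 kcal/mol, is lower than that for the 4-fluorophenyl member, -62.0 kcal/mol.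

Does the N7-C4 distance at the transition state go along with the barrier here?

In this pair the lower barrier in electronic energy above the separated molecules at ωB97M-V/def2-TZVP//B3LYP-D3(BJ)/def2-SVP in the gas phase goes with the shorter N7-C4 distance at the transition state.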